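What can be read off the structures as drawn? The first reactant is `[H]/N=C(/C)[N+:4](N)([O-:7])[CH2:9]C`, the second `[H]/N=C\[N+:4](N)([O-:7])[CH2:9]C`. In both, N4 bears a formal positive charge and four neighbours: the oxide oxygen O7, an amino group, the methylene carbon C9 of an ethyl group, and the carbon of an imine group. O7 bears the formal negative charge.

Which bonds must change? With labels, the reaction of the 1-iminoethyl member is `[H]/N=C(/C)[N+:4](N)([O-:7])[CH2:9]C>>[H]/N=C(/C)[N:4](N)[O:7][CH2:9]C`. C9-N4 breaks and C9-O7 forms. In the product, O7 sits between N4 and C9, and the formal charges are gone. At the saddle point the three reacting atoms N4, O7 and C9 form a ring of three atoms. The iminomethyl (cis) member changes the same two bonds.

What is changed between the two, and where? The imine carbon carries a methyl group in the 1-iminoethyl member and a hydrogen in the iminomethyl (cis) member. That carbon is bonded to N4. The varied group is thus one atom removed from an atom that gives up a bond, and on no reacting atom itself.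

What would one expect from this? The forecaster reasoned that the methyl group presses against the ethyl group in the reactant, and that this pressure would be relieved as the ethyl group shifts toward the oxygen. It expected the reactant to be raised by this to a greater degree than the transition state. The forecaster thought that the methyl group's weak electron donation would oppose this, but it judged that effect to be small. The 1-iminoethyl member would then have the lower barrier, with only a small gap expected.

How are the energies counted? Throughout, barriers are counted from the reactant as the data set optimised it on its own; unless something else is named they are given in electronic energy, in the gas phase, at B3LYP-D3/TZVP. The energies are the RGD1 data set's own, at B3LYP-D3/TZVP; the set assigned each saddle point to its reaction with a trained classifier and reports no path followed from any of them at a DFT level; bond orders and charges are ours, at B3LYP-D3(BJ)/def2-SVP on the data set's geometries.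

Which member has which barrier? The blind forecast that the 1-iminoethyl member would have the lower barrier does not hold: the barrier in electronic energy at B3LYP-D3/TZVP in the gas phase (above the reactant as the data set optimised it on its own) for the 1-iminoethyl member, 55.4 kcal/mol, is higher than that for the iminomethyl (cis) member, 53.5 kcal/mol. On the size of the difference, the blind forecast of 1.3 kcal/mol for the gap by which the 1-iminoethyl member would lie below the other, both barriers taken in electronic energy at B3LYP-D3/TZVP in the gas phase (above the reactant as the data set optimised it on its own), came out 3.2 kcal/mol too large. Between the members, the barrier in electronic energy at B3LYP-D3/TZVP in the gas phase (above the reactant as the data set optimised it on its own) of the iminomethyl (cis) member lies 1.9 kcal/mol below that of the 1-iminoethyl member.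

How do the two saddle points look? Here by bond order is meant the Wiberg bond order in the IAO basis, at B3LYP-D3(BJ)/def2-SVP on the data set's geometries. The varied group is nearest to N4, and the bond to ask about is C9-N4: at the transition state of the 1-iminoethyl member, C9-O7 is less advanced than C9-N4. For the other reactant, at the transition state of the iminomethyl (cis) member, C9-O7 is less advanced than C9-N4. As to position, the transition state is central in both members. Set side by side, the two members are about the same in the mean share of their change in bond order that the two forming and breaking bonds have made, the share of its change in bond order that C9-O7 has made, the share of its change in bond order that C9-N4 has made and the synchronicity, all at the transition state.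

What separates the two sides of the reaction in energy? In the calculation, the reaction energy in electronic energy at B3LYP-D3/TZVP in the gas phase (between the molecules of the two sides, each as the data set optimised it on its own) for the 1-iminoethyl member, -13.4 kcal/mol, is higher than that for the iminomethyl (cis) member, -15.8 kcal/mol.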